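Exam question: in the reaction `O=C(C(F)(F)F)[C:1]([CH:2]=[C:7]=[O:8])=[O:3].C[CH:6]=[O:5]>>C[C@H:6]1[O:3][C:1](C(=O)C(F)(F)F)=[CH:2][C:7](=[O:8])[O:5]1`, which bonds are new on the product side, and which other bonds change, between which atoms?

As drawn, from left to right, this step is a [4+2] cycloaddition of an alpha-oxoketene with a carbonyl compound to a 1,3-dioxin-4-one.

On the left, the ketone carbon C1 of the first molecule bears a trifluoroacetyl group, and the oxygen of that ketone carbonyl is O3. The ketene unit of the same molecule is C2, C7 and O8, and C2 bears a hydrogen. The second molecule is acetaldehyde: its carbonyl carbon C6 bears a methyl group and a hydrogen, and its carbonyl oxygen is O5.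

The right side holds one molecule, `C[C@@H:6]1[O:5][C:7](=[O:8])[CH:2]=[C:1](C(=O)C(F)(F)F)[O:3]1`, a six-membered ring with two oxygen atoms in it. The atoms O3, C1, C2 and C7 of the first molecule make up four of its members, and O5 and C6 of acetaldehyde make up the other two.

Two bonds are new on this side. O3-C6 forms, joining the ketone oxygen to the aldehyde carbon, and C7-O5 forms, joining the ketene carbon to the aldehyde oxygen. The other drawn changes are changes of bond order. O3-C1 drops to a single bond, C2-C7 drops to a single bond and C6-O5 drops to a single bond, while C1-C2 rises to a double bond. C6 is drawn as a stereocentre in the product.

Geometries, harmonic frequencies and energies are all computed at B3LYP-D3(BJ)/def2-SVP in the gas phase; the class is one in which two molecules become one; a reaction energy here is the product side's energy less the reactant side's, taken between the separate, relaxed molecules of the two sides. In electronic energy the reaction energy is -31.6 kcal/mol, with zero-point energy -26.1 kcal/mol: this step's correction comes to +5.5 kcal/mol. Zero-point energy is what vibrations hold even at absolute zero; where two molecules join, part of their translation and rotation turns into new vibrations, which add to the product side's zero-point energy. Leaving the class aside and counting all 22,029 computed steps in which two molecules become one, none larger than 28 non-hydrogen atoms, +4.5 kcal/mol is the median correction, and from +3.4 kcal/mol to +5.6 kcal/mol lie four in five; without a class to go by, the estimate is the electronic reaction energy plus 4.5 kcal/mol, give or take 1.1 kcal/mol. That count is mostly of cycloadditions, though, and a whole class of any kind can lie outside its margin. For the 473 steps counted in this class alone the correction has a median of +5.1 kcal/mol and spans +4.4 kcal/mol to +6.4 kcal/mol in four cases of five; this step lies inside that range. The class's rule gives a further step's reaction energy with zero-point energy as its electronic reaction energy plus 5.1 kcal/mol, give or take 1.3 kcal/mol (how far that range reaches from its median); it is the correction's spread that the margin measures: how accurate the reaction energy is at this level is another matter. Worked on this step, the rule by the count of molecules gives -27.1 kcal/mol; computed: -26.1 kcal/mol; 1.0 kcal/mol apart, inside the count's margin of 1.1 kcal/mol. Worked with the class's median, -31.6 kcal/mol plus 5.1 kcal/mol comes to -26.5 kcal/mol, 0.4 kcal/mol from the computed -26.1 kcal/mol, inside the class's margin of 1.3 kcal/mol; of the two the class's rule lands nearer.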